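What barrier does the step `C[C:4]1=[C:8](C)[C@@H:2](Br)[C:5]1=O>>C[C:4](/[C:8](C)=[CH:2]\Br)=[C:5]=O` have, and how far does that number differ from level to level on a single set of optimised structures?

The bond C5-C2 breaks. C5-C4 rises to a double bond, C8-C2 rises to a double bond, and C4-C8 drops to a single bond. No new bond joins two atoms that were unconnected in the reactant. The reactant is a four-membered ring of C2, C4, C5 and C8. C4 and C8 each carry a methyl group, C2 carries the bromine and one hydrogen, and C5 is the carbonyl carbon. In the product the chain runs open from C2, which keeps its bromine, through C8 and C4 to C5, the middle carbon of the ketene unit.

The step drawn here, read from left to right, is an electrocyclic ring opening of a cyclobutenone to a vinylketene.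

The saddle point and the minima on both sides were optimised at B3LYP-D3(BJ)/def2-SVP, and every other level is a single point on those geometries. How high is the barrier at the level of the geometries? What do the single points give for the same saddle point? Which way does each of them shift the number, and by how much?

The level is B3LYP-D3(BJ)/def2-SVP in the gas phase and the energies are given in electronic energy, unless something else is named; a barrier is counted from the reactant at its lowest located minimum. The calculation gives the step a 35.1 kcal/mol barrier in electronic energy above the reactant at its lowest located minimum at B3LYP-D3(BJ)/def2-SVP in the gas phase. With the basis set changed, the first single point yields a 35.6 kcal/mol barrier in electronic energy above the reactant at its lowest located minimum at B3LYP-D3(BJ)/6-31G(d)//B3LYP-D3(BJ)/def2-SVP in the gas phase. The second single point, on that same basis set, delivers a 38.9 kcal/mol barrier in electronic energy above the reactant at its lowest located minimum at M06-2X/6-31G(d)//B3LYP-D3(BJ)/def2-SVP in the gas phase.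

Now the two ends of the step. Between reactant and product stands a 6.3 kcal/mol reaction energy in electronic energy between the separate, relaxed molecules of the two sides at B3LYP-D3(BJ)/def2-SVP in the gas phase. The first single point yields an 8.3 kcal/mol reaction energy in electronic energy between the separate, relaxed molecules of the two sides at B3LYP-D3(BJ)/6-31G(d)//B3LYP-D3(BJ)/def2-SVP in the gas phase. The second delivers an 8.3 kcal/mol reaction energy in electronic energy between the separate, relaxed molecules of the two sides at M06-2X/6-31G(d)//B3LYP-D3(BJ)/def2-SVP in the gas phase.

What remains is the distance of each barrier from the level of the geometries, taken in the same sequence. In electronic energy in the gas phase, the change from B3LYP-D3(BJ)/def2-SVP to B3LYP-D3(BJ)/6-31G(d)//B3LYP-D3(BJ)/def2-SVP moves the barrier, counted from the reactant at its lowest located minimum, by 0.5 kcal/mol, which counts as about the same. For the second single point, in electronic energy in the gas phase, the change from B3LYP-D3(BJ)/def2-SVP to M06-2X/6-31G(d)//B3LYP-D3(BJ)/def2-SVP raises the barrier, counted from the reactant at its lowest located minimum, by 3.8 kcal/mol.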